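Which bonds does `[N-:6]=[N+:5]=[O:2].COC[C:7](C(=O)OC)=[CH2:3]>>COC[C@:7]1(C(=O)OC)[N:6]=[N:5][O:2][CH2:3]1` call for: O2-C3 and N6-C7 to form, with O2-N5 and C3-C7 each dropping to a single bond?

As drawn, from left to right, this step is a 1,3-dipolar cycloaddition of nitrous oxide to an alkene.

What stands on the left? `[N-:6]=[N+:5]=[O:2]` is nitrous oxide, a chain of three atoms with N5 in the middle, double-bonded to both N6 and O2, with a formal negative charge on N6 and a formal positive charge on N5. `COC[C:7](C(=O)OC)=[CH2:3]` is the alkene: its double bond joins C3, a methylene end with two hydrogens, to C7, which bears a methoxymethyl group and a methyl ester group.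

What stands on the right? `COC[C@:7]1(C(=O)OC)[N:6]=[N:5][O:2][CH2:3]1` is one molecule, a five-membered ring made of C7, N6, N5, O2 and C3, with no formal charge on any atom.

Is any pair of atoms parted? None is: every atom joined to a partner on the left has that partner on the right.

What sits at the carbons of the ring? C3 is a methylene group between O2 and C7. C7 carries the methoxymethyl group and the methyl ester group beside its ring bonds to N6 and C3; it has four different substituents and is drawn with a defined configuration.

Both levels are run on one set of geometries, from B3LYP-D3(BJ)/def2-SVP; reaction energies are differences between the separate, relaxed molecules of the two sides; the comparison is of electronic energies in the gas phase.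

At B3LYP/def2-SVP this step's reaction energy is 0.6 kcal/mol; at B3LYP-D3(BJ)/def2-SVP it is -4.5 kcal/mol; that is a shift of -5.1 kcal/mol; so the reaction energy changes sign with the level.

Among the 152 steps counted for this class, the shift has a median of -5.1 kcal/mol, eight of ten from -6.3 kcal/mol to -3.9 kcal/mol; this step is among those counted and lies inside that span.

For a further step of this class, take 5.1 kcal/mol off the value at B3LYP/def2-SVP, and the result estimates its reaction energy at B3LYP-D3(BJ)/def2-SVP, allowing 1.2 kcal/mol, that span's farthest reach from its median; it is the shift's spread that the margin measures: how near either level comes to the true value is another matter.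

On this step 0.6 kcal/mol less 5.1 kcal/mol gives -4.5 kcal/mol, which is the value computed at B3LYP-D3(BJ)/def2-SVP to the tenth.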